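Groups first, reading straight off `c1ccc(-[c:5]2[n:7][cH:6][cH:4][n:2][n:1]2)cc1.C[Se][CH:11]=[CH2:9]>>C[Se][C@@H:11]1[C@:5]2(c3ccccc3)[N:7]=[CH:6][C@@H:4]([N:2]=[N:1]2)[CH2:9]1`: C5 carries the phenyl group and sits between N1 and N7, while C4 carries a hydrogen and sits between N2 and C6. The ring runs C5, N7, C6, C4, N2, N1 and back to C5, so C5 and C4 stand opposite each other. On the alkene, C11 carries the methylselanyl group and C9 is the bare methylene end. Two bonds form, C5-C11 and C4-C9. C11-C9 drops to a single bond, and the drawn product has double bonds at N1-N2 and N7-C6.

As drawn, from left to right, this step is a Diels-Alder reaction of an azine with an alkene.

The forecaster reasoned that the three ring nitrogens and the phenyl group would make the ring a good electron acceptor. It thought that the selenium lone pair would push density toward C9 and make C9 the nucleophilic end. The forecaster expected C4-C9 to change before C5-C11, since C11 should be the weaker nucleophile and C5 was becoming quaternary. The forecaster concluded that C5-C11 would close continuously past the transition state, so the path should run in one stage with no intermediate. The forecaster judged that one bond well formed and the other barely started would put the transition state in the centre. For the barrier the forecaster reasoned from those same roles and from the dispersion lost on leaving the complex.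

Now the path. Conventions for these notes: energies are given in electronic energy at B3LYP-D3(BJ)/def2-SVP in the gas phase, unless something else is named, and a barrier is counted from the complex of the two partners. Also, by bond order is meant the Wiberg bond order in the IAO basis, by charge the IAO charge.

Look at the pairs C5 and C11, C4 and C9: at 4% of the stretch of the path in which the bonds change the electronic energy at B3LYP-D3(BJ)/def2-SVP in the gas phase is 9.2 kcal/mol above the complex of the two partners, with C5-C11 at 2.77 Å (bond order 0.04), C4-C9 at 2.49 Å (0.08).

Where does the transition state lie? The transition state lies at 45% of the stretch of the path in which the bonds change. At the transition state, C4-C9 is further along than C5-C11. Now the bond progress there: the blind forecast that the transition state would be central holds: judged by how far the bond changes have come at the transition state, 41% on average (under 40% early, over 60% late), the transition state is central; the per cent of the stretch says where it lies on the way, which is another measure.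

Do C4-C9 and C5-C11 change together or one after the other? The blind forecast that C4-C9 would change before C5-C11 along the path holds: along the path C4-C9 changes before C5-C11. Bond by bond, C4-C9 is half changed at 41% of the stretch of the path in which the bonds change. For the other new bond, C5-C11 is half changed at 68% of that stretch. The blind forecast that the path would run in one stage holds: along the path the bonds change in one stage.

How high is the climb to the transition state? The calculation gives a barrier of 26.4 kcal/mol in electronic energy above the complex of the two partners at ωB97M-V/def2-TZVP//B3LYP-D3(BJ)/def2-SVP in the gas phase. Beside that stands a barrier of 22.8 kcal/mol in electronic energy above the complex of the two partners at B3LYP-D3(BJ)/def2-SVP in the gas phase. The blind forecast of 20.0 kcal/mol for the barrier in electronic energy above the complex of the two partners at B3LYP-D3(BJ)/def2-SVP in the gas phase came out 2.8 kcal/mol too low.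

Then C5-C11 and C4-C9 once again: at 100% of the stretch of the path in which the bonds change the electronic energy at B3LYP-D3(BJ)/def2-SVP in the gas phase is 2.1 kcal/mol above the complex of the two partners, with C5-C11 at 1.73 Å (bond order 0.83), C4-C9 at 1.57 Å (0.94).

At 100% of that stretch the path is not yet at its end: the energy there lies 4.6 kcal/mol above the minimum at the product end of the path. The calculation finds a -2.5 kcal/mol reaction energy in electronic energy between the minima at the two ends of the path at B3LYP-D3(BJ)/def2-SVP in the gas phase. B3LYP-D3(BJ)/def2-SVP puts this step's reaction energy too high: on the same geometries ωB97M-V/def2-TZVP gives -10.1 kcal/mol.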